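The bonds to make and break are named by the labels in `C[C:6](C)=[N+:1]=[N-:9].CS(=O)(=O)[C:7](C)=[CH2:4]>>CS(=O)(=O)[C@:7]1(C)[C:6](C)(C)[N:1]=[N:9][CH2:4]1`.

The step drawn here, read from left to right, is a 1,3-dipolar cycloaddition of a diazo compound to an alkene.

Two new bonds appear on the product side: C6-C7 forms, and N9-C4 forms. No drawn bond is lost outright. C6-N1 drops to a single bond, and C7-C4 drops to a single bond.

On the left, `C[C:6](C)=[N+:1]=[N-:9]` is a diazo compound. C6 carries two methyl groups and is joined to N1, which bears the formal plus charge, and the end atom N9 bears the formal minus charge. Its partner `[CH2:4]=[C:7](C)S(C)(=O)=O` is an alkene with a methylene end, C4. At the other end, C7 carries a methyl group and a methylsulfonyl group. The sulfur of that group is bonded to C7 and holds two oxygens and a methyl group of its own.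

On the right, `C[C:6]1(C)[N:1]=[N:9][CH2:4][C@:7]1(C)S(C)(=O)=O` is a neutral five-membered ring that runs C6, N1, N9, C4, C7 and back to C6. N1 and N9 are joined by a double bond in this ring, and the formal charges are gone. C7 bears four different groups and is drawn with one defined configuration.

Both levels are run on one set of geometries, from B3LYP-D3(BJ)/def2-SVP; each reaction energy is taken between the separate, relaxed molecules of the two sides; electronic energies in the gas phase are used throughout.

This step's reaction energy is -36.9 kcal/mol at M06-2X/def2-TZVP and -40.6 kcal/mol at ωB97M-V/def2-TZVP; that is a shift of -3.7 kcal/mol.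

For this class (719 counted steps), the median shift is -4.3 kcal/mol, with eight of ten between -4.9 kcal/mol and -3.6 kcal/mol; this step, one of those counted, lies inside that span.

With a further step of this class in hand, the reaction energy at ωB97M-V/def2-TZVP is estimated as the one at M06-2X/def2-TZVP less 4.3 kcal/mol, give or take 0.7 kcal/mol (how far the span above reaches from its median); such a margin covers the move from one level to the other and says nothing of the error left at the second.

Worked on this step, -36.9 kcal/mol less 4.3 kcal/mol makes -41.2 kcal/mol; the value computed at ωB97M-V/def2-TZVP is -40.6 kcal/mol; 0.6 kcal/mol apart, inside the margin.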